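`c1ccc(/[CH:7]=[CH:1]\[CH2:6][O:5][CH:3]=[CH2:4])nc1`

Six atoms carry every change in this step, and at the saddle point they close into a ring of six atoms with a boat shape: C4, C3, O5, C6, C1 and C7. The starting molecule is `c1ccc(/[CH:7]=[CH:1]\[CH2:6][O:5][CH:3]=[CH2:4])nc1`, and what comes of it is `c1ccc([C@H:7]([CH2:4][CH:3]=[O:5])[CH:1]=[CH2:6])nc1`. What can be read from the drawings alone? C4 is the free methylene end of the vinyl ether. C7 is the alkene carbon that bears the pyridine ring. C4-C7 forms. O5-C6 breaks. Around them the drawn double bonds change places: C3-O5 rises to a double bond, which gives the aldehyde, and C6-C1 rises to a double bond, which gives the vinyl group. C4-C3 drops to a single bond, and C1-C7 drops to a single bond.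

So much for what the structures say. What has to be fixed before any energy means something? The convention does: barriers are counted from the reactant at its lowest located minimum; unless something else is named they are given in electronic energy, in the gas phase, at B3LYP-D3(BJ)/def2-SVP. The saddle point and the minima on both sides were optimised at B3LYP-D3(BJ)/def2-SVP, and each other level is a single point on those structures.

The sceptic's questions then are these. By how much does the barrier differ when another level is applied to this same saddle point? In which direction? And how high is the barrier at each level?

The differences come before the heights. For the range-separated level with the nonlocal term, set against B3LYP-D3(BJ)/def2-SVP, ωB97M-V/def2-TZVP//B3LYP-D3(BJ)/def2-SVP raises the barrier, counted from the reactant at its lowest located minimum, by 7.2 kcal/mol, both in electronic energy in the gas phase. What of the remaining level, which shares that triple-zeta basis set? There, set against B3LYP-D3(BJ)/def2-SVP, ωB97X-D/def2-TZVP//B3LYP-D3(BJ)/def2-SVP raises the barrier, counted from the reactant at its lowest located minimum, by 6.9 kcal/mol, both in electronic energy in the gas phase.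

Now the heights themselves, in the same order of levels. Computed on the optimised structures, the step has a barrier of 34.7 kcal/mol in electronic energy above the reactant at its lowest located minimum at B3LYP-D3(BJ)/def2-SVP in the gas phase. The next single point yields a barrier of 41.9 kcal/mol in electronic energy above the reactant at its lowest located minimum at ωB97M-V/def2-TZVP//B3LYP-D3(BJ)/def2-SVP in the gas phase. The remaining single point yields a barrier of 41.6 kcal/mol in electronic energy above the reactant at its lowest located minimum at ωB97X-D/def2-TZVP//B3LYP-D3(BJ)/def2-SVP in the gas phase.

One question is still open: what does the step release or cost between its two ends? At the geometry's own level the result is a reaction energy of -10.5 kcal/mol in electronic energy between the separate, relaxed molecules of the two sides at B3LYP-D3(BJ)/def2-SVP in the gas phase. Next stands a reaction energy of -13.2 kcal/mol in electronic energy between the separate, relaxed molecules of the two sides at ωB97M-V/def2-TZVP//B3LYP-D3(BJ)/def2-SVP in the gas phase. The list closes with a reaction energy of -13.3 kcal/mol in electronic energy between the separate, relaxed molecules of the two sides at ωB97X-D/def2-TZVP//B3LYP-D3(BJ)/def2-SVP in the gas phase.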